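Student: Which bonds have to change in `C[C:10]#[N+:4][N-:7]/[CH:9]=[C:8](/C1OCCO1)[CH3:5]>>C/[CH:10]=[N:4]/[N:7]=[CH:9]\[C:8](C1OCCO1)=[CH2:5]`, and what barrier does that take?

Tutor: H5-C10 forms and H5-C5 breaks. As drawn, from left to right, this step is a [1,6] shift of hydrogen from a methyl group, cis to the dipole on the far carbon of the vinyl group, to the nitrile carbon of an N-vinyl nitrile imine, giving an azine. This shift is one of two rival steps of this nitrile imine, and this calculation does not show it to beat the other, ring closure to a 4H-pyrazole. In the reactant, C10 carries a methyl group and is triple-bonded to N4. N4 bears the formal plus charge and N7 the formal minus charge. N7 is joined to C9, which carries one hydrogen and is double-bonded to C8. C8 carries C5, the methyl carbon that holds H5, and the dioxolane ring, attached through the ring carbon between the two oxygens. C5-C8 rises to a double bond, which makes C5 a methylene end in the product. C9-N7 also rises to a double bond. C8-C9 drops to a single bond. N4-C10 goes from the triple bond of the reactant to a double bond. The azine carries no formal charge on N4 or N7. A barrier is counted from the reactant at its lowest located minimum; all barriers rest on electronic energies from B3LYP-D3(BJ)/def2-SVP; no structure was relaxed in a solvent model: each such model acts on the gas-phase geometries as they are. In the gas phase this step's barrier is 25.7 kcal/mol; in a conductor-like polarizable continuum model of toluene it is 25.1 kcal/mol, and the shift is -0.6 kcal/mol. With 99 steps of this class counted, this change of medium moves the barrier by -0.3 kcal/mol in the median; -0.5 kcal/mol to -0.1 kcal/mol covers eight of ten steps; this step does not belong to those counted and lies below that span. Where a further step of this class comes in, the barrier in the conductor-like model of toluene is estimated as the one in the gas phase less 0.3 kcal/mol; the margin that goes with the estimate is 0.2 kcal/mol, the farthest that the span runs from its median; that margin is on the change of medium alone; at 0.2 kcal/mol the margin is over half of the median's 0.3 kcal/mol: the rule says which way the barrier shifts rather than how far. For the step at hand, 25.7 kcal/mol less 0.3 kcal/mol gives 25.4 kcal/mol; the barrier computed in the conductor-like model of toluene is 25.1 kcal/mol; the two lie 0.3 kcal/mol apart, outside the margin; the barrier in the gas phase, left as it is, lies 0.6 kcal/mol from the value computed in the conductor-like model of toluene.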